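How high is the barrier to joining these two molecules, and are the new bonds equally long at the saddle point?

The step as drawn is `C(CC(=O)Nc1ccc2c(c(oc(c2Cl)OCCc2ccccc2)=O)c1)[C:1]#[CH:2].C1CCCCC1[N:6]=[N+:9]=[N-:4]>>c1(OCCc2ccccc2)oc(=O)c2cc(ccc2c1Cl)NC(CC[c:1]1[n:4][n:9][n:6]([cH:2]1)C1CCCCC1)=O`.

This is a cycloaddition of an azide to a terminal alkyne that gives the 1,4-triazole.

Which bonds change? C2-N6 forms, and C1-N4 forms. Nothing drawn breaks. The product holds a new five-membered ring.

Which groups sit at these atoms? C2 is the terminal carbon of the substrate and carries one hydrogen. C1 carries a chain of two methylene groups that runs to the amide carbonyl. The amide nitrogen leads on to the fused ring system with its chlorine and its phenylethoxy group, which stands beyond that chain. N6 is the azide nitrogen that bears the cyclohexyl ring, N9 is the central nitrogen, and N4 is the outer one. The drawing pairs the alkyne end that has the hydrogen with the nitrogen that has the ring.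

For the questions that come next, the charges and the Wiberg bond orders stem from GFN2-xTB. Are C2-N6 and C1-N4 equal at the saddle point? How far have the triple bond and the azide changed there? Which molecule gives up charge?

C2-N6 at the transition state, 2.16 Å, and C1-N4, 2.14 Å, are about the same. In the calculation, the new bonds show C2-N6 with a bond order of 0.24 in the transition state and C1-N4 with a bond order of 0.26.

The alkyne bond stands at C2-C1 with a bond order of 2.59. The azide has N6-N9 with a bond order of 1.52 and N9-N4 with a bond order of 2.01.

For comparison, the optimised product has C2-N6 measuring 1.35 Å at the product end of the path and C1-N4 at 1.36 Å in the path's last minimum.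

As for the charge, the substrate has given up electron density at the transition state, and the cyclohexyl azide has taken up electron density at the transition state.

How large is the barrier, then?

A neural network potential named OrbMol v2 yielded the energies and geometries. The potential stands in for ωB97M-V with def2-TZVPD. A small network trained on related steps at the potential's target DFT level corrected both geometries and energies. Numbers mean gas-phase electronic energy, counted from the partners' complex. The calculation gives a 26.4 kcal/mol barrier. A single conformer and arrangement of the partners was followed, and a lower one may exist.

Where does the step finish? Over the whole step the computed result is a reaction energy of -70.4 kcal/mol between the two end minima.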